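Question: for the rearrangement `C/[CH:6]=[C:9](/N)[N:7](O)[CH2:1]O>>C[C@@H:6](/[C:9](N)=[N:7]/O)[CH2:1]O`, what would one forecast from the structures alone for the barrier, for the lengths of the two changing bonds and for the position of the transition state, and what does the calculation give?

The forecaster thought at once of a shift of a saturated carbon from one terminus of a three-atom unit to the other. It reasoned that the hydroxymethyl carbon would have to bridge both termini in a cyclic arrangement of four electrons, and that such an arrangement should be costly. The forecaster argued that the carbon receiving the group should be rich in electrons, so that the new bond could be partly a nucleophilic attack on the migrating carbon. It thought that the hydroxyl group on nitrogen should make that nitrogen a somewhat better leaving atom, but that these helps would not remove the cost. A barrier above that of a six-electron rearrangement was therefore expected. For the geometry the forecaster pictured a tight three-centre arrangement. It expected the breaking bond to be stretched, and it expected the forming bond to be the longer of the two because carbon-carbon bonds are longer and because the step should release energy. The forecaster judged that the two partial bonds would nevertheless sit near their midpoint, so that the transition state should be central.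

Now the structures as drawn. In the reactant `C/[CH:6]=[C:9](/N)[N:7](O)[CH2:1]O` the hydroxymethyl carbon C1 is bonded to N7, which also bears a hydroxyl group, and C9 carries the amino group. In the product `C[C@@H:6](/[C:9](N)=[N:7]/O)[CH2:1]O` C1 is bonded to C6. Between the two pictures C1-N7 breaks and C6-C1 forms. C6-C9 drops to a single bond, and C9-N7 rises to a double bond. The reacting atoms C1, N7, C9 and C6 form a ring of four atoms at the transition state.

The geometry of the saddle point comes next: the calculation gives 2.11 Å for C1-N7 and 2.56 Å for C6-C1 at the transition state. A word on definitions: the bond orders are of Wiberg's kind, in the IAO basis and the charges are IAO charges, at B3LYP-D3(BJ)/def2-SVP on the data set's geometries. For the two bonds to the migrating carbon the calculation gives a C1-N7 bond order of 0.40 at the transition state and a C6-C1 bond order of 0.32. In the three-atom unit it gives a C6-C9 bond order of 1.26 and a C9-N7 bond order of 1.43. On how far each has come: C1-N7 stands at 60% of its change in bond order, and C6-C1 stands at 32% of its change in bond order. On the pair: on average the two forming and breaking bonds stand at 46% of their change in bond order. The charges that the calculation gives are C1 with a charge of 0.03 e, C6 with a charge of -0.30 e and N7 with a charge of -0.21 e.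

The remaining question is how high the saddle point stands. As a convention, energies are given in electronic energy at B3LYP-D3/TZVP in the gas phase, unless something else is named, and a barrier is counted from the reactant as the data set optimised it on its own. The RGD1 data set gives the energies, at B3LYP-D3/TZVP; ours, on the set's geometries, are the bond orders and charges, at B3LYP-D3(BJ)/def2-SVP; the set assigned the saddle point to this reaction with a trained classifier, and it reports no path followed from it at a DFT level. The data set lists this step in the opposite direction: the side told here as the reactant is the one that it lists as the product, and the barrier told here is counted from the data set's own energies of the saddle point and of that side. The calculation gives a barrier of 66.1 kcal/mol in electronic energy at B3LYP-D3/TZVP in the gas phase (above the reactant as the data set optimised it on its own). For the two sides it gives a -23.0 kcal/mol reaction energy in electronic energy at B3LYP-D3/TZVP in the gas phase (between the molecules of the two sides, each as the data set optimised it on its own). The way back has an 89.1 kcal/mol reverse barrier in electronic energy at B3LYP-D3/TZVP in the gas phase (above the product as the data set optimised it on its own).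

The verdicts, item by item. On the breaking bond: the blind forecast of 2.05 Å for C1-N7 at the transition state came out 0.06 Å too short, which counts as a hit. On the forming bond: the forecast of 2.25 Å for C6-C1 came out 0.31 Å too short. On the position of the saddle point: the blind forecast that the transition state would be central holds: the saddle point is central. On the barrier: the blind forecast of 42.0 kcal/mol for the barrier in electronic energy at B3LYP-D3/TZVP in the gas phase (above the reactant as the data set optimised it on its own) came out 24.1 kcal/mol too low.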